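The bonds to watch in `c1c[n:1]c2c(cc(C(NC3CCC3)=O)n2-c2cc(c(Cl)c(F)c2)F)c1.C[CH2:2][Br:5]>>O=C(NC1CCC1)c1cc2c([n+:1](ccc2)[CH2:2]C)n1-c1cc(F)c(c(F)c1)Cl.[Br-:5]` are N1-C2 and C2-Br5. N1-C2 forms and C2-Br5 breaks. As drawn, the step is a displacement of halide from an alkyl halide by the ring nitrogen of a pyridine-type heteroarene. In the substrate N1 is a ring nitrogen bearing no substituent; in the product it carries the ethyl group and a formal positive charge, and bromide stands alone as an anion. How high is the saddle point between these two sides? A sceptic asks something else before accepting any answer: height in which kind of energy, and height above what? One saddle point can carry several correct barriers, and each needs its terms named. The terms come first: the scale is gas-phase electronic energy, from the isolated molecules, except where stated. Coordinates and energies are those of the neural network potential OrbMol v2. On these terms, where does the saddle point stand? The bare figure is a barrier of 30.3 kcal/mol, in electronic energy, above the separated molecules. What becomes of it once the vibrations enter the energy? In free energy (298 K and 1 atm, low modes after Grimme), the barrier from the isolated molecules stands 13.3 kcal/mol above its value in electronic energy. What does that treatment of low modes do? Grimme's treatment gives each vibration an entropy between that of a harmonic oscillator and that of a free rotor, the softer the vibration the closer to the rotor, while zero-point energy and enthalpy stay harmonic. The free-energy figure itself is a barrier of 43.6 kcal/mol, in free energy, above the separate molecules. One question remains: from where is the count made? Two partners offer two zeros, and so far every figure has stood on the isolated molecules. What does the saddle point show on the other zero? The computation finds a barrier of 36.8 kcal/mol, in electronic energy, above the partners' complex. From the two partners' complex the electronic barrier is 6.5 kcal/mol higher than from the isolated molecules. In free energy that zero carries a barrier of 37.6 kcal/mol, in free energy, above the complex of the two partners. The barrier comes from a single initial conformer. The potential was trained to match ωB97M-V with def2-TZVPD.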